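Which groups sit on the reacting atoms of `CC(C)(c1ccccc1F)[C:5]#[CH:6].Cl[B:9](Cl)[Cl:3]>>CC(C)(c1ccccc1F)/[C:5](=[CH:6]/[B:9](Cl)Cl)[Cl:3]`? In the alkyne `[CH:6]#[C:5]C(C)(C)c1ccccc1F`, the triple bond joins C5 and C6. C6 is the terminal carbon and carries one hydrogen. C5 carries a quaternary carbon, which holds two methyl groups and a benzene ring. That ring bears a fluorine atom on the carbon next to the point of attachment, which places the fluorine on the ortho position. The second molecule, `Cl[B:9](Cl)[Cl:3]`, is boron trichloride: B9 carries three chlorine atoms and nothing else, and one of the three is labelled Cl3.

The step drawn here, read from left to right, is a haloboration of an alkyne, boron and the halogen adding to one side over four centres.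

Which bonds change, and between which atoms? Two bonds form and one breaks. C6-B9 forms, joining boron to the terminal carbon, the one with the hydrogen. C5-Cl3 forms, joining the chlorine to the carbon that bears the quaternary centre. B9-Cl3 breaks, taking that chlorine from boron. The C6-C5 triple bond drops to a double bond.

What is new in the product? In `CC(C)(/[C:5]([Cl:3])=[CH:6]/[B:9](Cl)Cl)c1ccccc1F`, a carbon-carbon double bond stands where the alkyne stood. C6 now bears a boron atom with two chlorine atoms, and C5 now bears Cl3. As drawn, B9 and Cl3 stand cis across the double bond, and the quaternary carbon stands trans to B9.

Gas phase, electronic energies, barriers from the separated molecules; the geometries come from B3LYP-D3(BJ)/def2-SVP.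

From M06-2X/def2-TZVP to ωB97M-V/def2-TZVP this step's barrier goes from 13.8 kcal/mol to 10.7 kcal/mol: by -3.1 kcal/mol.

The median move among 87 steps of its class computed alike is -2.5 kcal/mol; the middle eight tenths reach from -3.2 kcal/mol to -1.9 kcal/mol: this step lies inside that span.

Take what M06-2X/def2-TZVP gives for the barrier of a next step computed alike, add the class's median, and the result estimates the ωB97M-V/def2-TZVP barrier within an allowance of 0.7 kcal/mol: no fewer than eight of ten counted steps lay within the allowance.

With nothing added this step's barrier at M06-2X/def2-TZVP lies 3.1 kcal/mol from the one at ωB97M-V/def2-TZVP; the class's median brings it to 11.3 kcal/mol, which is 0.6 kcal/mol off: within the allowance.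

This step belongs to the 87 steps counted.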